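Which nitrogen of `Fc1ccc([N:8]=[N+:9]=[N-:1])cc1` comes to sit on the carbon of `C[C:3]([N+](=O)[O-])=[CH2:5]` that carries the methyl and nitro groups?

The azide chain runs N8, N9, N1, with the fluorophenyl ring on N8 and N1 at the free end. The alkene has two ends as well: C3 bears the methyl group and the nitro group, and C5 is a methylene end. The two ends of one molecule can meet the two ends of the other in two ways, and each way closes a ring of five atoms that holds N9.

One way is drawn in `Fc1ccc([N:8]=[N+:9]=[N-:1])cc1.C[C:3]([N+](=O)[O-])=[CH2:5]>>C[C@@:3]1([N+](=O)[O-])[N:1]=[N:9][N:8](c2ccc(F)cc2)[CH2:5]1`. Here N8-C5 forms and N1-C3 forms, and the product is `C[C@:3]1([N+](=O)[O-])[CH2:5][N:8](c2ccc(F)cc2)[N:9]=[N:1]1`. This is the substituted carbon at terminal nitrogen path. The other way swaps the ends: N8-C3 forms and N1-C5 forms, and the product is `C[C@@:3]1([N+](=O)[O-])[CH2:5][N:1]=[N:9][N:8]1c1ccc(F)cc1`. This is the substituted carbon at substituted nitrogen path. In both products C3-C5 drops to a single bond, and N8-N9 drops to a single bond.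

Three things are open. How far apart are the reacting atoms at each transition state? How high is each barrier? And what differs between the two saddle points?

Take the substituted carbon at terminal nitrogen path. Its reacting atoms form a ring of five atoms at the transition state. Which of the two new bonds spans the wider gap there? N1-C3 at the transition state of the substituted carbon at terminal nitrogen path, 2.20 Å, is longer than N8-C5, 2.04 Å.

The substituted carbon at substituted nitrogen path has a ring of five reacting atoms at its transition state too, and the same question applies. N8-C3 at the transition state of the substituted carbon at substituted nitrogen path, 2.20 Å, is longer than N1-C5, 2.00 Å.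

Where do these saddle points lie on the way from the reactants to the products? Charges come up below, and by bond order is meant the Wiberg bond order in the IAO basis, by charge the IAO charge, at B3LYP-D3(BJ)/def2-SVP. On the position along the paths, the transition state is early in both paths.

Now the energies. The level is ωB97M-V/def2-TZVP//B3LYP-D3(BJ)/def2-SVP in the gas phase and the energies are given in electronic energy, unless something else is named; a barrier is counted from the separated molecules. Between the two saddle points, from the substituted carbon at terminal nitrogen path to the substituted carbon at substituted nitrogen path the barrier in electronic energy above the separated molecules at ωB97M-V/def2-TZVP//B3LYP-D3(BJ)/def2-SVP in the gas phase goes up by 1.1 kcal/mol, from 16.2 kcal/mol to 17.3 kcal/mol. With that gap in hand, the substituted carbon at terminal nitrogen path is favoured over the substituted carbon at substituted nitrogen path, of the paths computed. That verdict belongs to ωB97M-V/def2-TZVP, and only some of the levels tried name the same path.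

What differs at the two saddle points? On the azide side, the two paths are about the same in the charge on N8 and the charge on N1, all at the transition state. The next place to look is the pair of alkene carbons, where each end meets a different nitrogen on the two paths. The substituted carbon at terminal nitrogen path has a charge of 0.03 e on C3 at the transition state of the substituted carbon at terminal nitrogen path and a charge of -0.23 e on C5. The substituted carbon at substituted nitrogen path has a charge of 0.07 e on C3 at the transition state of the substituted carbon at substituted nitrogen path and a charge of -0.27 e on C5.

And the two products, once their rings are closed? The reaction energy in electronic energy between the separate, relaxed molecules of the two sides at ωB97M-V/def2-TZVP//B3LYP-D3(BJ)/def2-SVP in the gas phase on the substituted carbon at terminal nitrogen path, -29.5 kcal/mol, and that on the substituted carbon at substituted nitrogen path, -29.7 kcal/mol, are about the same.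

One last pair of barriers comes from the level of the geometries: the barrier in electronic energy above the separated molecules at B3LYP-D3(BJ)/def2-SVP in the gas phase on the substituted carbon at terminal nitrogen path, 11.3 kcal/mol, and that on the substituted carbon at substituted nitrogen path, 10.5 kcal/mol, are about the same.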